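`CC(=O)[C:1]#[N+:7][O-:9].CO/[CH:8]=[CH:5]/C=O`

Two bonds have to be made here: C1-C5 forms and O9-C8 forms. Nothing is broken outright. C1 is the carbon of the nitrile oxide `CC(=O)[C:1]#[N+:7][O-:9]`, where it carries the acetyl group, and O9 is the negatively charged oxygen at the other end of the same three-atom unit, with N7 in between. C5 and C8 are the two alkene carbons of `CO/[CH:8]=[CH:5]/C=O`: C5 bears the aldehyde group and C8 the methoxy group. As the new bonds close, the triple bond C1-N7 drops to a double bond and the double bond C5-C8 drops to a single bond. The product `CO[C@H:8]1[O:9][N:7]=[C:1](C(C)=O)[C@@H:5]1C=O` is a five-membered heterocycle with the methoxy group next to the ring oxygen and the aldehyde next to the acetyl-bearing carbon. At the saddle point the reacting atoms form a ring of five atoms.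

The saddle point and the minima on both sides were optimised at B3LYP-D3(BJ)/def2-SVP in the gas phase. Every other level named below is a single point on those structures. A chemist who reads a barrier in a paper reads a barrier at some level. How high is this one, and how does the number differ once the level is changed?

A word on conventions comes before any energy: what follows is electronic energy at B3LYP-D3(BJ)/def2-SVP in the gas phase wherever nothing else is named, with each barrier counted from the separated molecules.

The shifts come ahead of the barriers, beginning with the levels that keep the same functional name. In electronic energy in the gas phase, the change from B3LYP-D3(BJ)/def2-SVP to B3LYP-D3(BJ)/6-31G(d)//B3LYP-D3(BJ)/def2-SVP lowers the barrier, counted from the separated molecules, by 1.4 kcal/mol. With the triple-zeta basis set, in electronic energy in the gas phase, the change from B3LYP-D3(BJ)/def2-SVP to B3LYP-D3(BJ)/def2-TZVP//B3LYP-D3(BJ)/def2-SVP raises the barrier, counted from the separated molecules, by 3.7 kcal/mol.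

Next is the second functional name. In electronic energy in the gas phase, the change from B3LYP-D3(BJ)/def2-SVP to PBE0-D3(BJ)/def2-TZVP//B3LYP-D3(BJ)/def2-SVP raises the barrier, counted from the separated molecules, by 3.7 kcal/mol.

The third name appears with two basis sets. In electronic energy in the gas phase, the change from B3LYP-D3(BJ)/def2-SVP to ωB97X-D/6-311+G(d,p)//B3LYP-D3(BJ)/def2-SVP raises the barrier, counted from the separated molecules, by 5.5 kcal/mol. For the other of the two, in electronic energy in the gas phase, the change from B3LYP-D3(BJ)/def2-SVP to ωB97X-D/def2-TZVP//B3LYP-D3(BJ)/def2-SVP raises the barrier, counted from the separated molecules, by 7.7 kcal/mol.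

What are the barriers themselves, level by level? For the approach of the nitrile oxide to the alkene, with the saddle point and the minima on both sides kept as optimised at B3LYP-D3(BJ)/def2-SVP, the barrier in electronic energy above the separated molecules in the gas phase comes to 5.6 kcal/mol at B3LYP-D3(BJ)/def2-SVP, 4.3 kcal/mol at B3LYP-D3(BJ)/6-31G(d), 9.4 kcal/mol at B3LYP-D3(BJ)/def2-TZVP, 9.4 kcal/mol at PBE0-D3(BJ)/def2-TZVP, 11.1 kcal/mol at ωB97X-D/6-311+G(d,p) and 13.3 kcal/mol at ωB97X-D/def2-TZVP.

What does the ring closure give back? At the geometry's own level the cycloaddition has a reaction energy in electronic energy between the separate, relaxed molecules of the two sides at B3LYP-D3(BJ)/def2-SVP in the gas phase that comes to -42.6 kcal/mol. The second basis set with this functional name yields a reaction energy in electronic energy between the separate, relaxed molecules of the two sides at B3LYP-D3(BJ)/6-31G(d)//B3LYP-D3(BJ)/def2-SVP in the gas phase that comes to -45.6 kcal/mol. The triple-zeta single point has a reaction energy in electronic energy between the separate, relaxed molecules of the two sides at B3LYP-D3(BJ)/def2-TZVP//B3LYP-D3(BJ)/def2-SVP in the gas phase that comes to -37.3 kcal/mol. The second functional name comes with a reaction energy in electronic energy between the separate, relaxed molecules of the two sides at PBE0-D3(BJ)/def2-TZVP//B3LYP-D3(BJ)/def2-SVP in the gas phase that comes to -45.4 kcal/mol. For the third name there is a reaction energy in electronic energy between the separate, relaxed molecules of the two sides at ωB97X-D/6-311+G(d,p)//B3LYP-D3(BJ)/def2-SVP in the gas phase that comes to -46.4 kcal/mol. Its other basis set brings a reaction energy in electronic energy between the separate, relaxed molecules of the two sides at ωB97X-D/def2-TZVP//B3LYP-D3(BJ)/def2-SVP in the gas phase that comes to -44.1 kcal/mol.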